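Reading this as someone who makes molecules, I look at what sits on the reacting atoms before any energy comes in. The dipole is `[CH:3]#[N+:8][S-:7]`: C3 carries one hydrogen, N8 stands in the middle with the formal plus charge, and S7 stands at the end with the formal minus charge and carries no group. The imine is `C/[CH:1]=[N:9]/C`: C1 carries a methyl group and a hydrogen, and N9 carries a methyl group. Those two methyl groups are the only carbon substituents in the pair, and both sit on the imine.

The dipole has two ends, C3 and S7, and the imine has two atoms in its double bond, C1 and N9. A ring closes when each end of the dipole bonds to one atom of the imine, and there are two ways to pair them.

In one pairing, C3-C1 forms and S7-N9 forms, while C1-N9 drops to a single bond. Drawn out, that pairing is `[CH:3]#[N+:8][S-:7].C/[CH:1]=[N:9]/C>>C[C@@H:1]1[CH:3]=[N:8][S:7][N:9]1C`. The carbon to dipole carbon path: this way round is one of two ways in which these two partners could add; calculation alone does not settle which way such partners take in an experiment.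

In the other pairing, C3-N9 forms and S7-C1 forms, while N9-C1 drops to a single bond. Drawn out, it is `[CH:3]#[N+:8][S-:7].C/[CH:1]=[N:9]/C>>C[C@@H:1]1[S:7][N:8]=[CH:3][N:9]1C`.

Each product as drawn is a five-membered ring. C3-N8 is drawn triple in the dipole and double in both products. The methyl groups stay where they were, one on C1 and one on N9. What differs is the order of the ring: the sulfur of `C[C@@H]1C=NSN1C` sits between two nitrogens, and the sulfur of `C[C@@H]1SN=CN1C` sits between a carbon and a nitrogen.

That leaves some plain questions. How far have the two forming bonds come at each transition state? How high is each barrier? What goes along with the barrier in this pair?

To say how far a bond has come, a measure is needed. The bond orders are of Wiberg's kind, in the IAO basis, at B3LYP-D3(BJ)/def2-SVP.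

Take the carbon to dipole carbon path, with its new bonds between the two carbons and between sulfur and the imine nitrogen. The optimised structure has 2.11 Å for C3-C1 and 2.59 Å for S7-N9 at the transition state of the carbon to dipole carbon path. How much of the change in bond order does that amount to? On average the two forming bonds stand at 33% of their change in bond order.

Now the carbon to dipole sulfur path, with C3-N9 and S7-C1 as the forming bonds. The computed structure has 2.05 Å for C3-N9 and 3.05 Å for S7-C1 at the transition state of the carbon to dipole sulfur path. The same question applies here. On average the two forming bonds stand at 20% of their change in bond order.

Where do these two saddle points stand along their paths? The transition state is early in both paths. And how evenly do the two new bonds grow in each structure? The synchronicity at the transition state of the carbon to dipole sulfur path, 0.69, is smaller than that at the transition state of the carbon to dipole carbon path, 0.87.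

Now the energies. What follows is electronic energy at ωB97M-V/def2-TZVP on geometries from B3LYP-D3(BJ)/def2-SVP in the gas phase wherever nothing else is named, with each barrier counted from the separated molecules. For the two barriers, going from the carbon to dipole carbon path to the carbon to dipole sulfur path lowers the barrier in electronic energy above the separated molecules at ωB97M-V/def2-TZVP//B3LYP-D3(BJ)/def2-SVP in the gas phase by 13.6 kcal/mol, from 17.3 kcal/mol to 3.7 kcal/mol. In the calculation, the carbon to dipole sulfur path is favoured over the carbon to dipole carbon path, of the paths computed.

A second pair of barriers can stand beside these. The barrier in electronic energy above the separated molecules at B3LYP-D3(BJ)/def2-SVP in the gas phase on the carbon to dipole sulfur path, -0.1 kcal/mol, is lower than that on the carbon to dipole carbon path, 11.9 kcal/mol.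

And what about the two products? The reaction energy in electronic energy between the separate, relaxed molecules of the two sides at ωB97M-V/def2-TZVP//B3LYP-D3(BJ)/def2-SVP in the gas phase on the carbon to dipole carbon path, -38.0 kcal/mol, is higher than that on the carbon to dipole sulfur path, -49.0 kcal/mol.

Does the mean share of the change in bond order at the transition state go along with the barrier here?

In this pair the lower barrier in electronic energy above the separated molecules at ωB97M-V/def2-TZVP//B3LYP-D3(BJ)/def2-SVP in the gas phase goes with the smaller mean share of their change in bond order that the two forming bonds have made at the transition state.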